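How high is the barrier for `C[O:2][C:5](C)(C)[CH:3](N)[CH2:4]C>>C[O:2][CH:3](N)[C:5](C)(C)[CH2:4]C`, and what does its transition state look like?

The forecaster thought of a swap on seeing these structures, with two groups changing places across one carbon-carbon bond. Let us check that against the drawing before going further. In the reactant, C5 carries O2 of the methoxy group and two methyl groups, and its neighbour C3 carries the amino group and C4 of the ethyl group. In the product, O2 sits on C3 and C4 sits on C5. So C3-C4 and C5-O2 break, while C5-C4 and C3-O2 form, and the bond joining C3 to C5 stays in place throughout.

Now let us follow the reasoning slowly, as it ran from the structures alone. The forecaster reasoned that both groups must pass over that bond at once, in a single transition state. It thought such an exchange orbital-symmetry awkward for two groups migrating with retention. It expected a barrier above those of ordinary sigmatropic shifts. Three features of the substituents should soften that cost. The amino group on C3 should donate into the electron deficiency developing there during the departure of the ethyl group. The methoxy oxygen might bridge C5 and C3 through its lone pairs. The two methyl groups were thought to help C5 tolerate partial positive character during the departure of the methoxy group. The forecaster judged the bridging of two carbons by the ethyl group to be the expensive part. The forecaster inferred a single figure for the barrier from that balance.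

For the shape of the saddle point, the forecaster argued from the product. It expected the carbon bearing both nitrogen and oxygen to be stabilising, and it concluded that the transition state would be central. It pictured C4 above the bond joining C3 to C5 with both partial bonds long. It expected C3-C4 to be a little shorter than C5-C4, and it committed to a value for each of them.

Now the calculation, one item at a time. Take the bond that C4 leaves. The starting geometry has C3-C4 measuring 1.53 Å at the reactant end of the path. The optimised saddle point, with a single imaginary frequency of 704i cm-1, has C3-C4 measuring 2.18 Å at the transition state. The forecast of 2.08 Å for C3-C4 is 0.10 Å shorter than the calculated value and counts as a hit.

Next comes the bond that C4 reaches. The product has C5-C4 measuring 1.55 Å at the product end of the path, and the saddle point has C5-C4 measuring 2.18 Å at the transition state. The forecast of 2.18 Å for C5-C4 is exactly the calculated value and counts as a hit.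

Oxygen is the other traveller. The reacting atoms form a ring of four atoms at the transition state. On the oxygen side, the reactant has C5-O2 measuring 1.45 Å at the reactant end of the path and the saddle point has C5-O2 measuring 2.20 Å at the transition state. That same saddle point has C3-O2 measuring 2.35 Å, and the product has C3-O2 measuring 1.45 Å at the product end of the path.

Now for what it costs to reach this arrangement. What follows is electronic energy at ωB97M-V/def2-TZVP on geometries from B3LYP-D3(BJ)/def2-SVP in the gas phase wherever nothing else is named, with each barrier counted from the minimum at the reactant end of the path. The calculation gives a barrier in electronic energy above the minimum at the reactant end of the path at ωB97M-V/def2-TZVP//B3LYP-D3(BJ)/def2-SVP in the gas phase that comes to 91.1 kcal/mol. The blind forecast of 52.0 kcal/mol for the barrier in electronic energy above the minimum at the reactant end of the path at ωB97M-V/def2-TZVP//B3LYP-D3(BJ)/def2-SVP in the gas phase lies 39.1 kcal/mol under the calculated value.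

Last comes the look of the transition state. Bond orders are Wiberg bond orders in the IAO basis and charges are IAO charges, at B3LYP-D3(BJ)/def2-SVP. For the two carbon-carbon bonds, the saddle point shows a bond order of 0.34 for C5-C4 at the transition state and a bond order of 0.33 for C3-C4. Around oxygen it shows a bond order of 0.21 for C5-O2 and a bond order of 0.10 for C3-O2. In terms of progress, C3-C4 has covered 68% of the way to its product bond order, and C5-C4 has covered 35% of the way to its product bond order. On the oxygen side, C5-O2 has covered 80% of the way to its product bond order, and C3-O2 has covered 8% of the way to its product bond order. Along the path C5-O2 changes before C3-O2. The four forming and breaking bonds have made 48% of their change in bond order on average at the transition state. The blind forecast that the transition state would be central holds: this is a central transition state.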